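`C[C:8]1=[C:5](C(F)(F)F)[C:10](=[O:1])[C:2](=[O:6])[N:3]1C>>C/[C:8]([C:5](C(F)(F)F)=[C:10]=[O:1])=[N:3]\C.[C-:2]#[O+:6]`

`C[C:8]1=[C:5](Br)[C:10](=O)[C:2](=[O:6])[N:3]1C>>C/[C:8]([C:5](Br)=[C:10]=O)=[N:3]\C.[C-:2]#[O+:6]`

Each of the two reactions drawn here, read from left to right, is a loss of carbon monoxide from a pyrrole-2,3-dione to an imidoylketene.

Same in both the trifluoromethyl member and the bromo member: the reactant is a five-membered ring with two neighbouring carbonyl groups, a methyl group on the ring nitrogen and a methyl group on the ring carbon beside it. Walking the ring by labels: N3, C2, C10, C5, C8, then N3 again. C2 carries O6, C10 carries the other carbonyl oxygen, and C5-C8 is the ring double bond. N3 and C8 hold the two methyl groups. Two bonds break, N3-C2 and C2-C10, and none forms, so C2 leaves with O6 and the ring opens. In the remaining chain, N3-C8 rises to a double bond, C5-C8 drops to a single bond and C10-C5 rises to a double bond; in the leaving piece, C2-O6 rises to a triple bond. Products, for both: carbon monoxide, made of C2 and O6, and an open-chain imidoylketene, with C10 holding its oxygen as the ketene end. Now the one change: the group on C5, a trifluoromethyl group in the trifluoromethyl member and a bromine atom in the bromo member. C5 is an end of neither breaking bond. It sits next to C10, which loses C2, and stays in the chain as the carbon between C10 and C8.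

No lower barrier is named where the two lie within 1.0 kcal/mol; a barrier means, for both members, the height above the reactant at its lowest located minimum; the kind of energy and the medium stay the same throughout: electronic energy, in the gas phase; no structure is optimised anew for either level: the geometries are those of B3LYP-D3(BJ)/def2-SVP.

At B3LYP-D3(BJ)/def2-SVP, the trifluoromethyl member has a barrier of 48.4 kcal/mol and the bromo member one of 50.7 kcal/mol: the two lie 2.3 kcal/mol apart, and the trifluoromethyl member has the lower barrier.

At ωB97M-V/def2-TZVP the barrier is 45.3 kcal/mol for the trifluoromethyl member and 48.0 kcal/mol for the bromo member: the trifluoromethyl member has the lower barrier, by 2.7 kcal/mol.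

Set against B3LYP-D3(BJ)/def2-SVP, ωB97M-V/def2-TZVP moves the trifluoromethyl member's barrier by -3.1 kcal/mol and the bromo member's by -2.7 kcal/mol; with its sign, as the bromo member's barrier less the trifluoromethyl member's, the gap reads +2.3 kcal/mol and then +2.7 kcal/mol: a move of 0.4 kcal/mol.

Among 202 counted pairs that 139 reactions of the class form, the same change of level moves a barrier by 2.7 kcal/mol in the median and a pair's gap by 0.5 kcal/mol, sizes without sign; eight of ten gaps move by 1.0 kcal/mol or less; 139 of the pairs have a gap that is called at B3LYP-D3(BJ)/def2-SVP: at ωB97M-V/def2-TZVP the order is kept in 118 of these, turned round in none and too close to call in 21; this pair is among those counted.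

Where a further pair of the class comes in, the gap at ωB97M-V/def2-TZVP is estimated as the gap at B3LYP-D3(BJ)/def2-SVP, plus or minus 1.0 kcal/mol in eight cases of ten; the barriers themselves move at least twice as far: 2.7 kcal/mol in the median against 0.5 kcal/mol; what is counted is what the change of level does to a pair's gap, not the error of either level.

Worked on this pair: a move of 0.4 kcal/mol, within the allowance of 1.0 kcal/mol; the trifluoromethyl member has the lower barrier at B3LYP-D3(BJ)/def2-SVP and at ωB97M-V/def2-TZVP alike: the order holds.

How often such an estimate holds was counted on some computed cases of the class; for further cases it may hold less often.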